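Start with the groups, as drawn: `C=C(Cl)/[CH:8]=[CH:2]\[CH:3]=[CH:5]/[CH2:7]C(=O)OC>>C=C(Cl)[CH2:8]/[CH:2]=[CH:3]\[CH:5]=[CH:7]\C(=O)OC`. On the left, C7 is a saturated carbon that carries the ester group and H7, while C8 stands next to the carbon bearing chlorine. Between them run two double bonds, C2-C8 and C5-C3, joined by C3-C2. What has to change? The H7-C7 bond breaks and a new H7-C8 bond forms. C7-C5 and C3-C2 each rise to a double bond, and C5-C3 and C2-C8 each drop to a single bond. As drawn, from left to right, this step is a [1,5]-sigmatropic hydrogen shift.

What would you say from the structures alone? The forecaster reasoned that the ester group would weaken the bond to H7. The forecaster concluded that the barrier should sit somewhat below that of the same shift without the ester. The forecaster reasoned that the product would trade conjugation with the chlorinated alkene for conjugation with the ester carbonyl. The forecaster judged that carbonyl conjugation would be worth about as much as a third double bond, perhaps slightly more. The forecaster thought that the trans double bond of the product would help too. The step should then run mildly downhill.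

So how high is the barrier? First the convention: barriers are counted from the reactant at its lowest located minimum; unless something else is named they are given in electronic energy, in the gas phase, at ωB97M-V/def2-TZVP//B3LYP-D3(BJ)/def2-SVP. The calculation arrives at a barrier of 34.2 kcal/mol in electronic energy above the reactant at its lowest located minimum at ωB97M-V/def2-TZVP//B3LYP-D3(BJ)/def2-SVP in the gas phase. The blind forecast of 31.0 kcal/mol for the barrier in electronic energy above the reactant at its lowest located minimum at ωB97M-V/def2-TZVP//B3LYP-D3(BJ)/def2-SVP in the gas phase came out 3.2 kcal/mol too low.

What else can "the barrier" mean for this same saddle point? Begin with the kind of energy. With zero-point energy included, you have a barrier of 31.2 kcal/mol in electronic energy with zero-point energy above the reactant at its lowest located minimum at ωB97M-V/def2-TZVP//B3LYP-D3(BJ)/def2-SVP in the gas phase. Pass to enthalpy and you reach a barrier of 30.4 kcal/mol in enthalpy above the reactant at its lowest located minimum at ωB97M-V/def2-TZVP//B3LYP-D3(BJ)/def2-SVP in the gas phase.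

The free energy of activation is the difference in Gibbs free energy between the saddle point and the reactant, the quantity that enters the rate of the step. Here you find a barrier of 34.6 kcal/mol in free energy (harmonic, 1 atm) above the reactant at its lowest located minimum at ωB97M-V/def2-TZVP//B3LYP-D3(BJ)/def2-SVP in the gas phase. Change the standard state and you read a barrier of 34.6 kcal/mol in free energy (harmonic, 1 M) above the reactant at its lowest located minimum at ωB97M-V/def2-TZVP//B3LYP-D3(BJ)/def2-SVP in the gas phase. Handle the low modes after Grimme and you have a barrier of 33.0 kcal/mol in free energy (low modes after Grimme, 1 atm) above the reactant at its lowest located minimum at ωB97M-V/def2-TZVP//B3LYP-D3(BJ)/def2-SVP in the gas phase. The other standard state then brings a barrier of 33.0 kcal/mol in free energy (low modes after Grimme, 1 M) above the reactant at its lowest located minimum at ωB97M-V/def2-TZVP//B3LYP-D3(BJ)/def2-SVP in the gas phase.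

Now keep the geometries and change the method. On the geometries optimised at B3LYP-D3(BJ)/def2-SVP, the saddle point's and those of the minima on both sides, the barrier in electronic energy above the reactant at its lowest located minimum in the gas phase comes to 32.6 kcal/mol at B3LYP-D3(BJ)/def2-SVP, 30.7 kcal/mol at PBE0-D3(BJ)/def2-SVP, 31.2 kcal/mol at PBE0-D3(BJ)/def2-TZVP and 34.2 kcal/mol at ωB97M-V/def2-TZVP. Take the steps one at a time. In electronic energy in the gas phase, the change from B3LYP-D3(BJ)/def2-SVP to PBE0-D3(BJ)/def2-SVP//B3LYP-D3(BJ)/def2-SVP lowers the barrier, counted from the reactant at its lowest located minimum, by 1.9 kcal/mol. In electronic energy in the gas phase, the change from B3LYP-D3(BJ)/def2-SVP to PBE0-D3(BJ)/def2-TZVP//B3LYP-D3(BJ)/def2-SVP lowers the barrier, counted from the reactant at its lowest located minimum, by 1.4 kcal/mol.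

And where does the step lead? The path ends with a reaction energy in electronic energy between the minima at the two ends of the path at ωB97M-V/def2-TZVP//B3LYP-D3(BJ)/def2-SVP in the gas phase that comes to -2.4 kcal/mol. The calculation also has a reaction energy in electronic energy between the minima at the two ends of the path at B3LYP-D3(BJ)/def2-SVP in the gas phase that comes to -2.3 kcal/mol. The step shows a reaction energy in electronic energy between the separate, relaxed molecules of the two sides at ωB97M-V/def2-TZVP//B3LYP-D3(BJ)/def2-SVP in the gas phase that comes to -4.3 kcal/mol. The blind forecast of -4.0 kcal/mol for the reaction energy in electronic energy between the separate, relaxed molecules of the two sides at ωB97M-V/def2-TZVP//B3LYP-D3(BJ)/def2-SVP in the gas phase came out 0.3 kcal/mol too high, which counts as a hit.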